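Groups sit on or next to every carbon that reacts in `CC(=O)[C:4]#[N+:9][O-:5].COC[C:2]#[C:7]C>>COC[c:2]1[o:5][n:9][c:4](C(C)=O)[c:7]1C`. As drawn, from left to right, this step is a 1,3-dipolar cycloaddition of a nitrile oxide to an alkyne.

Which groups are these? In `CC(=O)[C:4]#[N+:9][O-:5]`, C4 carries an acetyl group and is triple-bonded to N9. N9 bears the formal positive charge and is joined to O5, which bears the formal negative charge. In `C[C:7]#[C:2]COC`, the triple bond C7-C2 has a methoxymethyl group on C2 and a methyl group on C7.

Which bonds change? Two bonds form. C4-C7 joins the acetyl-bearing carbon of the nitrile oxide to the methyl-bearing carbon of the alkyne. O5-C2 joins the oxygen to the carbon with the methoxymethyl group. C4-N9 drops to a double bond, and C7-C2 drops to a double bond.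

What is new in `COC[c:2]1[o:5][n:9][c:4](C(C)=O)[c:7]1C`? It has a five-membered ring, in which O5 lies between N9 and C2, and C4 is bonded to C7. The formal charges are gone. The acetyl group on C4 now stands next to the methyl group on C7, and the methoxymethyl group on C2 stands next to O5.

The geometries come from B3LYP-D3(BJ)/def2-SVP; the barriers, electronic energies in the gas phase, count from the complex of the two partners. This step's barrier is 19.2 kcal/mol at M06-2X/def2-TZVP and 17.1 kcal/mol at ωB97M-V/def2-TZVP: it moves by -2.1 kcal/mol. That move has a median of -2.2 kcal/mol in its class (37 steps computed alike) and runs from -3.4 kcal/mol to -1.4 kcal/mol in eight of ten: this step lies inside that span. For a next step computed alike, put the ωB97M-V/def2-TZVP barrier at the M06-2X/def2-TZVP barrier plus the class's median, allowance 1.2 kcal/mol: the sum lay that near in eight of ten or more of the steps counted. Left as it stands, this step's 19.2 kcal/mol at M06-2X/def2-TZVP lies 2.1 kcal/mol from its barrier at ωB97M-V/def2-TZVP; the sum comes to 17.0 kcal/mol with the median, 0.1 kcal/mol away: within the allowance. This step is itself among the 37 steps counted.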